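`CS[C:2]([O:5][CH2:7][C:4](c1ccccc1)=[CH2:3])=[S:8]`

The ring in which the bonds change holds six atoms at the saddle point, S8, C2, O5, C7, C4 and C3, and has the boat shape in the reaction `CS[C:2]([O:5][CH2:7][C:4](c1ccccc1)=[CH2:3])=[S:8]>>CS[C:2](=[O:5])[S:8][CH2:3][C:4](c1ccccc1)=[CH2:7]`. The step drawn here, read from left to right, is a concerted [3,3] rearrangement of an O-allylic thiono compound to the S-allylic thiolo compound. In the reactant, C2 is a thiocarbonyl carbon: it carries a double bond to S8, a single bond to O5 and a methylsulfanyl group. O5 is joined to the methylene carbon C7, and C7 is joined to C4. C4 bears a phenyl group and a double bond to the terminal methylene carbon C3. S8 and C3 share no bond in the reactant. The new bond S8-C3 forms, and O5-C7 breaks. C2-O5 rises to a double bond and S8-C2 drops to a single bond; likewise, C7-C4 rises to a double bond and C4-C3 drops to a single bond. In the product, C2 is a carbonyl carbon bearing O5, S8 bridges C2 and the methylene carbon C3, and C7 is the terminal methylene carbon. The two barriers are taken from the reactant at its lowest located minimum; one level serves throughout, B3LYP-D3(BJ)/def2-SVP, for geometries and harmonic frequencies too; free energies are for an ideal gas at 1 atm, 298.15 K; in this class one molecule passes through the saddle point. Zero-point energy, thermal enthalpy and entropy all change on the way up; the first two changes, and minus the temperature times the third, make the electronic barrier a free energy of activation. This step has an electronic barrier of 24.6 kcal/mol; in free energy it stands at 23.8 kcal/mol: a correction of -0.8 kcal/mol. Counted over 236 of the class's steps, the correction has a median of -0.9 kcal/mol; the middle four fifths reach from -1.6 kcal/mol to -0.1 kcal/mol; the step told here lies inside that range. With only the electronic barrier of a further step in hand: take off 0.9 kcal/mol, keep 0.8 kcal/mol as margin; at least four of five counted steps lay inside. On this step the rule predicts 23.7 kcal/mol, the calculation finds 23.8 kcal/mol, 0.1 kcal/mol away, inside the margin.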